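`COCc1c[c:10]([O:6][CH2:8][CH:4]=[CH2:9])[cH:11][cH:3][cH:2]1>>COCC1=C[C:10](=[O:6])[C@H:11]([CH2:9][CH:4]=[CH2:8])[CH:3]=[CH:2]1` shows an allyl aryl ether whose benzene ring also carries a methoxymethyl group; it becomes a cyclohexadienone with the allyl group on the ring carbon next to the carbonyl group. One bond forms, C11-C9, and one bond breaks, O6-C8. Six of the labelled atoms form a ring at the transition state, in a boat shape.

Reactant end of the path, transition state, product end: in that order, the labelled atoms' IAO charges, at B3LYP-D3(BJ)/def2-SVP, in e: C11 -0.21, -0.16, -0.16; C10 0.20, 0.28, 0.35; O6 -0.33, -0.46, -0.43; C8 -0.04, -0.16, -0.30; C4 -0.13, -0.16, -0.12; C9 -0.29, -0.20, -0.22; C3 -0.12, -0.13, -0.10; C2 -0.17, -0.16, -0.17. O6 is the ether oxygen of the drawing and turns into the carbonyl oxygen, and C8 is the methylene carbon of the allyl group bonded to it; among the labelled atoms O6 and C8 have become more negative on the way to the transition state, by 0.13 e and 0.12 e, more than any other.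

The Wiberg bond orders (IAO basis, at B3LYP-D3(BJ)/def2-SVP) of the bonds that change, again at the reactant end of the path, the transition state and the product end: C11-C9 0.00, 0.34, 0.95; O6-C8 0.94, 0.26, 0.00; C10-O6 1.06, 1.46, 1.78; C8-C4 1.02, 1.53, 1.97; C11-C10 1.38, 1.17, 0.96; C4-C9 1.97, 1.43, 1.03; C11-C3 1.42, 1.27, 1.03; C3-C2 1.46, 1.58, 1.82. O6-C8 is the bond between the ether oxygen and the allyl methylene group, while C11-C9 joins the terminal alkene carbon to the ring carbon beside the oxygen-bearing one; at the transition state O6-C8, which breaks, has gone through 73% of its change in bond order, the most among the bonds that form or break, and C11-C9, which forms, through 36%, the least. Over the bonds that form or break (C11-C9 and O6-C8), and not over those that only change their order, the synchronicity at the transition state comes to 0.66; at 1 all of them would have gone through the same share of their change in bond order. The Wiberg orders of an atom's own changing bonds, summed at the reactant end of the path, then at the transition state, then at the product end: O6 (O6-C8 and C10-O6): 2.00, 1.72, 1.78, with a value at the transition state that is neither its lowest nor its highest by as much as 0.10; C8 (O6-C8 and C8-C4): 1.96, 1.79, 1.97, with its lowest value at the transition state. For this migration of the allyl group from O6 to C11 the calculation gives a 44.8 kcal/mol barrier in electronic energy above the reactant at its lowest located minimum at ωB97M-V/def2-TZVP//B3LYP-D3(BJ)/def2-SVP in the gas phase.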